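`COC(=O)C[N+:2](=[CH2:1])[O-:8].C[C:7]([N+](=O)[O-])=[CH2:6]>>COC(=O)C[N:2]1[CH2:1][C@:7](C)([N+](=O)[O-])[CH2:6][O:8]1`

`CC[N+:2](=[CH2:1])[O-:8].C[C:7]([N+](=O)[O-])=[CH2:6]>>CC[N:2]1[CH2:1][C@@:7](C)([N+](=O)[O-])[CH2:6][O:8]1`

The pair shown is made of two reactions of a single class: from left to right as drawn, a 1,3-dipolar cycloaddition of a nitrone to an alkene each time.

Notes to self on this pair. The (methoxycarbonyl)methyl member and the ethyl member share one left-hand partner, an alkene with C6 as its methylene end and C7 carrying a methyl and a nitro group. Each left-hand side pairs that alkene with a nitrone: C1 is the methylene end, double-bonded to N2, and N2 bears a formal plus charge and is single-bonded to O8, which bears a formal minus charge. Each right-hand side is one molecule with a ring of five atoms, in the order N2, C1, C7, C6, O8. For both members, C1-C7 and O8-C6 are the new bonds. C1-N2 drops to a single bond, and C7-C6 drops to a single bond. The formal charges on N2 and O8 are absent on the right, where N2 is a neutral ring nitrogen. The one group that changes sits on N2, an atom whose bonds change, on both sides of each reaction. In the (methoxycarbonyl)methyl member it is a methylene carrying the methyl ester, whose carbonyl carbon stands one atom further off. In the ethyl member it is a methylene carrying a methyl.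

The reaction energies compared come from the single level B3LYP-D3(BJ)/def2-SVP, for the gas phase; which member has the lower, that is the more negative, reaction energy is said only for differences above 1.0 kcal/mol; one definition serves both members: right-hand side less left-hand side, taken between the separate, relaxed molecules of the two sides; the same structures, optimised at B3LYP-D3(BJ)/def2-SVP, are used for both kinds of energy, and the harmonic frequencies come from that level; zero-point correction means adding, for each molecule, the energy that its harmonic vibrations keep at absolute zero.

Taken in electronic energy, the reaction energy is -33.8 kcal/mol in the (methoxycarbonyl)methyl member's case and -30.0 kcal/mol in the ethyl member's, so that the (methoxycarbonyl)methyl member lies 3.8 kcal/mol lower.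

The reaction energies in the zero-point-corrected energy are -29.6 kcal/mol (the (methoxycarbonyl)methyl member) and -25.6 kcal/mol (the ethyl member); the (methoxycarbonyl)methyl member's reaction energy is the lower of the two, by 4.0 kcal/mol.

The difference, the ethyl member's reaction energy less the (methoxycarbonyl)methyl member's, is itself a reaction energy: that of a formal exchange, the ethyl member's reaction run forwards and the (methoxycarbonyl)methyl member's run backwards.

From electronic energy to the zero-point-corrected energy, +4.2 kcal/mol is the shift of the (methoxycarbonyl)methyl member's reaction energy and +4.4 kcal/mol that of the ethyl member's; with its sign, the difference is +3.8 kcal/mol before and +4.0 kcal/mol after the change, 0.2 kcal/mol apart.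

For 286 pairs from 353 reactions of the class, this change of the kind of energy shifts a reaction energy by 4.3 kcal/mol and the difference within a pair by 0.2 kcal/mol, median sizes; in eight pairs out of ten the difference changes by at most 0.5 kcal/mol; for the 195 pairs that can be ranked in electronic energy, the ranking in the zero-point-corrected energy is the same in 190, reversed in none and too close to call in 5; that count includes this pair.

Looking ahead to the next pair of this class, carry the difference in electronic energy over unchanged; eight times out of ten the difference in the zero-point-corrected energy lies within 0.5 kcal/mol of that; the ranking is kept in 190 of 195 ranked pairs; one reaction energy alone shifts by 4.3 kcal/mol in the median, at least double the 0.2 kcal/mol of a difference; the 0.5 kcal/mol reflects how the differences scatter, not how accurate the harmonic treatment is.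

This pair: a change of 0.2 kcal/mol in the difference, within the 0.5 kcal/mol that covers eight pairs in ten; the (methoxycarbonyl)methyl member stays the lower member, in electronic energy and in the zero-point-corrected energy.

How often such an estimate holds was counted on some computed cases of the class; for further cases it may hold less often.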